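`C[C@@:1](c1ccc(O)cc1)([CH2:8][CH:7]=[CH2:4])[CH:9]=[CH2:6]`

C1 is a quaternary carbon: it bears a methyl group, a para-hydroxyphenyl ring, a vinyl group built from C9 and C6, and an allyl group joined through C8, whose double bond runs from C7 to C4. The step is drawn as `C[C@@:1](c1ccc(O)cc1)([CH2:8][CH:7]=[CH2:4])[CH:9]=[CH2:6]>>C/[C:1](c1ccc(O)cc1)=[CH:9]/[CH2:6][CH2:4][CH:7]=[CH2:8]`. The step drawn here, read from left to right, is a Cope rearrangement. C4-C6 forms and C8-C1 breaks; C7-C8 and C1-C9 each rise to a double bond, and C4-C7 and C9-C6 each drop to a single bond. The reacting atoms form a ring of six atoms at the transition state, in a chair. In the product, C1 carries the methyl and aryl groups on a trisubstituted double bond to C9, conjugated with the ring, and a terminal alkene remains at the end of the new chain.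

The forecaster reasoned that breaking C1-C8 would relieve the quaternary centre at C1. It reasoned that the aryl group would share the partial radical or cationic character at C1 as C1-C8 stretched. Both effects should bring the barrier below that of an unsubstituted diene. Exchanging a terminal alkene for a trisubstituted one conjugated to the ring should be worth energy, and the loss of the quaternary centre should add more. The step was expected to be clearly downhill.

The height of a saddle point depends on what is counted. Energies are given in electronic energy at ωB97M-V/def2-TZVP//B3LYP-D3(BJ)/def2-SVP in the gas phase and a barrier is counted from the reactant at its lowest located minimum, unless something else is named. The calculation arrives at a barrier of 37.9 kcal/mol in electronic energy above the reactant at its lowest located minimum at ωB97M-V/def2-TZVP//B3LYP-D3(BJ)/def2-SVP in the gas phase. The blind forecast of 28.0 kcal/mol for the barrier in electronic energy above the reactant at its lowest located minimum at ωB97M-V/def2-TZVP//B3LYP-D3(BJ)/def2-SVP in the gas phase turned out 9.9 kcal/mol too low. Zero-point energy comes in first, giving a barrier of 37.0 kcal/mol in electronic energy with zero-point energy above the reactant at its lowest located minimum at ωB97M-V/def2-TZVP//B3LYP-D3(BJ)/def2-SVP in the gas phase. Enthalpy is the next kind, with a barrier of 36.4 kcal/mol in enthalpy above the reactant at its lowest located minimum at ωB97M-V/def2-TZVP//B3LYP-D3(BJ)/def2-SVP in the gas phase. The free energy of activation is the difference in Gibbs free energy between the transition state and the reactant, the quantity that enters the rate of a step. The harmonic treatment gives a barrier of 38.0 kcal/mol in free energy (harmonic, 1 atm) above the reactant at its lowest located minimum at ωB97M-V/def2-TZVP//B3LYP-D3(BJ)/def2-SVP in the gas phase. The treatment of low modes comes next, with a barrier of 37.7 kcal/mol in free energy (low modes after Grimme, 1 atm) above the reactant at its lowest located minimum at ωB97M-V/def2-TZVP//B3LYP-D3(BJ)/def2-SVP in the gas phase. For the standard state there are two entries, a barrier of 38.0 kcal/mol in free energy (harmonic, 1 M) above the reactant at its lowest located minimum at ωB97M-V/def2-TZVP//B3LYP-D3(BJ)/def2-SVP in the gas phase and a barrier of 37.7 kcal/mol in free energy (low modes after Grimme, 1 M) above the reactant at its lowest located minimum at ωB97M-V/def2-TZVP//B3LYP-D3(BJ)/def2-SVP in the gas phase.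

The step leads to a reaction energy of -3.8 kcal/mol in electronic energy between the reactant and the product, each at its lowest located minimum at ωB97M-V/def2-TZVP//B3LYP-D3(BJ)/def2-SVP in the gas phase. The blind forecast of -12.0 kcal/mol for the reaction energy in electronic energy between the reactant and the product, each at its lowest located minimum at ωB97M-V/def2-TZVP//B3LYP-D3(BJ)/def2-SVP in the gas phase turned out 8.2 kcal/mol too low. The path itself spans a reaction energy of -6.3 kcal/mol in electronic energy between the minima at the two ends of the path at ωB97M-V/def2-TZVP//B3LYP-D3(BJ)/def2-SVP in the gas phase. The same path shows a reaction energy of -8.4 kcal/mol in electronic energy between the minima at the two ends of the path at B3LYP-D3(BJ)/def2-SVP in the gas phase.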